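In `F[C:1](=[CH2:4])[CH:3]=[O:2].CC(C)(C)O/[CH:7]=[CH:8]\C>>CC(C)(C)O[C@@H:7]1[O:2][CH:3]=[C:1](F)[CH2:4][C@@H:8]1C`, two new bonds have to be made, C4-C8 and O2-C7. Across the same reaction, C4-C1 drops to a single bond, C3-O2 drops to a single bond and C8-C7 drops to a single bond, while C1-C3 rises to a double bond. C7 is joined to both O2 and C8, so a six-membered ring closes; in the product, C7 bears the tert-butoxy group, C8 the methyl group and C1 the fluorine. As drawn, from left to right, this step is a hetero-Diels-Alder reaction of a heterodiene with an alkene.

The saddle point and the minima on both sides were optimised at B3LYP-D3(BJ)/def2-SVP in the gas phase, and every other level below is a single point on those optimised structures. At the saddle point the reacting atoms form a ring of six atoms, and the transition state is endo, with methyl as the reference group. How high does the saddle point stand above the separated molecules, and what energy lies between the two sides of the reaction? How far do these numbers differ from one level to the next?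

What follows is electronic energy at B3LYP-D3(BJ)/def2-SVP in the gas phase, with each barrier counted from the separated molecules, wherever nothing else is named. On the structures as optimised, the step has a 10.7 kcal/mol barrier above the separated molecules, in electronic energy at B3LYP-D3(BJ)/def2-SVP in the gas phase. It comes with a reaction energy that comes to -35.4 kcal/mol between the separate, relaxed molecules of the two sides, in electronic energy at B3LYP-D3(BJ)/def2-SVP in the gas phase.

The first single point, B3LYP/def2-SVP, leaves out the dispersion term. The step then has a 19.6 kcal/mol barrier above the separated molecules, in electronic energy at B3LYP/def2-SVP//B3LYP-D3(BJ)/def2-SVP in the gas phase, alongside a reaction energy that comes to -27.3 kcal/mol between the separate, relaxed molecules of the two sides, in electronic energy at B3LYP/def2-SVP//B3LYP-D3(BJ)/def2-SVP in the gas phase. At B3LYP-D3(BJ)/def2-SVP, in electronic energy, the D3(BJ) dispersion term lowers the barrier, counted from the separated molecules, by 8.9 kcal/mol.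

Next stands PBE0-D3(BJ)/def2-SVP, which keeps the basis set and the dispersion term of the optimisation level and changes the functional. The calculation there arrives at a 9.4 kcal/mol barrier above the separated molecules, in electronic energy at PBE0-D3(BJ)/def2-SVP//B3LYP-D3(BJ)/def2-SVP in the gas phase, paired with a reaction energy that comes to -43.8 kcal/mol between the separate, relaxed molecules of the two sides, in electronic energy at PBE0-D3(BJ)/def2-SVP//B3LYP-D3(BJ)/def2-SVP in the gas phase. Set against B3LYP-D3(BJ)/def2-SVP, PBE0-D3(BJ)/def2-SVP//B3LYP-D3(BJ)/def2-SVP lowers the barrier, counted from the separated molecules, by 1.3 kcal/mol; both barriers are in electronic energy in the gas phase.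

Another functional on the same basis set is ωB97X-D/def2-SVP. Its single point yields a 14.7 kcal/mol barrier above the separated molecules, in electronic energy at ωB97X-D/def2-SVP//B3LYP-D3(BJ)/def2-SVP in the gas phase, paired with a reaction energy that comes to -40.8 kcal/mol between the separate, relaxed molecules of the two sides, in electronic energy at ωB97X-D/def2-SVP//B3LYP-D3(BJ)/def2-SVP in the gas phase. Set against B3LYP-D3(BJ)/def2-SVP, ωB97X-D/def2-SVP//B3LYP-D3(BJ)/def2-SVP raises the barrier, counted from the separated molecules, by 4.0 kcal/mol; both barriers are in electronic energy in the gas phase.

With that functional kept and the basis set changed, the step has a 19.1 kcal/mol barrier above the separated molecules, in electronic energy at ωB97X-D/def2-TZVP//B3LYP-D3(BJ)/def2-SVP in the gas phase, paired with a reaction energy that comes to -33.8 kcal/mol between the separate, relaxed molecules of the two sides, in electronic energy at ωB97X-D/def2-TZVP//B3LYP-D3(BJ)/def2-SVP in the gas phase. Set against B3LYP-D3(BJ)/def2-SVP, ωB97X-D/def2-TZVP//B3LYP-D3(BJ)/def2-SVP raises the barrier, counted from the separated molecules, by 8.4 kcal/mol; both barriers are in electronic energy in the gas phase.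

The remaining single point, M06-2X/6-311+G(d,p), differs from the optimisation level in functional and basis set alike. It yields a 16.8 kcal/mol barrier above the separated molecules, in electronic energy at M06-2X/6-311+G(d,p)//B3LYP-D3(BJ)/def2-SVP in the gas phase, paired with a reaction energy that comes to -37.2 kcal/mol between the separate, relaxed molecules of the two sides, in electronic energy at M06-2X/6-311+G(d,p)//B3LYP-D3(BJ)/def2-SVP in the gas phase. Set against B3LYP-D3(BJ)/def2-SVP, M06-2X/6-311+G(d,p)//B3LYP-D3(BJ)/def2-SVP raises the barrier, counted from the separated molecules, by 6.1 kcal/mol; both barriers are in electronic energy in the gas phase.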